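The bonds to be made and the bonds to be given up can all be read from the labels in `C=C[C:7]#[N+:4][O-:8].c1coc([CH:1]=[O:9])n1>>C=C[C:7]1=[N:4][O:8][C@@H:1](c2ncco2)[O:9]1`. The step drawn here, read from left to right, is a 1,3-dipolar cycloaddition of a nitrile oxide to a carbonyl group.

C7-O9 and O8-C1 are the two bonds that have to be made. Each joins an atom of one molecule to an atom of the other. Alongside them, C7-N4 drops from a triple to a double bond, and O9-C1 drops to a single bond. No bond is drawn as breaking outright: every pair of atoms bonded on the left stays bonded on the right.

The nitrile oxide, `C=C[C:7]#[N+:4][O-:8]`, brings the three-atom unit C7, N4 and O8, with a vinyl group on C7. As drawn, N4 carries a formal positive charge and O8 a formal negative charge. O8 is a terminal oxygen, bonded to N4 alone. The vinyl double bond is drawn intact on both sides.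

The aldehyde, `[O:9]=[CH:1]c1ncco1`, brings the carbonyl carbon C1 and the carbonyl oxygen O9. C1 bears one hydrogen and the oxazole ring, attached at the ring carbon that lies between the ring oxygen and the ring nitrogen. None of the oxazole atoms has a label, and none of its bonds is on the list of changes.

In `C=C[C:7]1=[N:4][O:8][C@@H:1](c2ncco2)[O:9]1` the new ring holds C7, N4, O8, C1 and O9, and N4 and O8 carry no formal charge. C7 now bears the vinyl group, O9 and a double bond to N4. C1 now bears its hydrogen, the oxazole ring, O8 and O9, and the drawing gives it one defined configuration. At the saddle point the reacting atoms form a ring of five atoms.

Counted from the separated molecules; in this class two molecules meet at the saddle point; all at B3LYP-D3(BJ)/def2-SVP in the gas phase, the geometries and harmonic frequencies too. Vibrations keep half a quantum each even at absolute zero: the zero-point energy; its change on the way to the saddle point goes into the barrier. 7.8 kcal/mol in electronic energy, 8.7 kcal/mol with zero-point energy: a correction of +0.9 kcal/mol. Four in five of 47 counted reactions of the class show a correction from +0.7 kcal/mol to +1.7 kcal/mol, median +1.0 kcal/mol. For a further reaction of the class: its electronic barrier plus 1.0 kcal/mol, margin 0.7 kcal/mol: enough in at least four of five counted reactions. This reaction's own sum, 8.8 kcal/mol, misses the computed 8.7 kcal/mol by 0.1 kcal/mol: inside the margin.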